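In `CO[C:4](=[O:1])[N-:9][N+:5]#[C:7]COC(C)=O>>CO[c:4]1[o:1][c:7](COC(C)=O)[n:5][n:9]1`, the carbonyl carbon C4 carries a methoxy group, the nitrogen N9 carries the formal negative charge, the neighbouring nitrogen N5 carries the formal positive charge, and the terminal carbon C7 carries an acetoxymethyl group. The step drawn here, read from left to right, is a ring closure of an N-acyl nitrile imine to a 1,3,4-oxadiazole. The ring closes through the carbonyl oxygen of the alkoxycarbonyl group on nitrogen, not through that group's alkoxy oxygen. The reactant `CO[C:4](=[O:1])[N-:9][N+:5]#[C:7]COC(C)=O` is an open chain whose two opposite formal charges leave the molecule neutral overall, and it holds a triple bond between N5 and C7 and a double bond between C4 and O1. The product `CO[c:4]1[n:9][n:5][c:7](COC(C)=O)[o:1]1` is one neutral molecule with a five-membered ring and no formal charges. Its ring runs from O1 through C4, N9, N5 and C7 and back to O1. The one new bond is C7-O1, which joins the carbonyl oxygen to the terminal carbon of the chain and closes the ring. O1 is then bonded to two carbons, C4 and C7. With the ring drawn in alternating single and double bonds, C4-O1 drops to a single bond. N9-C4, a single bond in the reactant, rises to a double bond. C7-N5 drops to a double bond. The geometries, the harmonic frequencies and the energies all come from one level, B3LYP-D3(BJ)/def2-SVP in the gas phase; both reaction energies are taken between the reactant and the product, each at its lowest located minimum, the reactant side's energy being taken off the product side's; the class is one in which one molecule becomes another. For this step the calculation gives a reaction energy of -23.8 kcal/mol in electronic energy and of -21.9 kcal/mol with zero-point energy: its correction is +1.9 kcal/mol. The correction is a change in zero-point energy, the energy that every vibration keeps even at absolute zero: as many molecules leave as entered, and what changes is how stiff the vibrations are. For the 14,077 computed steps of whatever class in which one molecule becomes another, the largest with 26 non-hydrogen atoms, 0.0 kcal/mol is the median correction, and from -0.9 kcal/mol to +1.8 kcal/mol lie four in five; a step of an unknown class can go by its electronic reaction energy alone, give or take 1.8 kcal/mol. In this class by itself 134 steps are counted: a median correction of +1.6 kcal/mol, with four in five from +1.5 kcal/mol to +1.9 kcal/mol; the step told here stands at the upper end of that range. On a further step of the class the estimate of the reaction energy with zero-point energy is its electronic reaction energy plus 1.6 kcal/mol, give or take 0.3 kcal/mol, that range's farthest reach from its median; it is the correction's spread that the margin measures: how accurate the reaction energy is at this level is another matter. Worked on this step, the rule by the count of molecules keeps -23.8 kcal/mol; computed: -21.9 kcal/mol; 1.9 kcal/mol apart, outside the count's margin of 1.8 kcal/mol. The class's rule, worked likewise: -23.8 kcal/mol plus 1.6 kcal/mol gives -22.2 kcal/mol, 0.3 kcal/mol from the computed -21.9 kcal/mol, inside the class's margin of 0.3 kcal/mol; of the two the class's rule lands nearer. With the geometries unchanged, a better level, ωB97M-V/def2-TZVP, gives this step an electronic reaction energy of -31.8 kcal/mol.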